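`[CH:9]#[N+:6][CH2-:8].FC(F)C[C:1]#[CH:4]>>FC(F)C[C:1]1=[CH:4][CH2:8][N:6]=[CH:9]1`

`COc1ccc([C:9]#[N+:6][CH2-:8])cc1.FC(F)C[C:1]#[CH:4]>>COc1ccc([C:9]2=[N:6][CH2:8][CH:4]=[C:1]2CC(F)F)cc1`

Each of the two reactions drawn here, read from left to right, is a 1,3-dipolar cycloaddition of a nitrile ylide to an alkyne.

The single change between the two structures is the group on C9: the hydrogen member has a hydrogen atom there, and the 4-methoxyphenyl member has a 4-methoxyphenyl group. In the latter, the methoxy group stands on the ring position opposite the ring carbon joined to C9. In both ylides, N6 stands between C9 and C8. C9 is triply bonded to N6, which bears the formal positive charge, and C8 is a methylene end that bears the formal negative charge. The partner is one and the same terminal alkyne in both members. C4 is its terminal carbon and bears a hydrogen atom, while C1 bears a methylene group linked to a difluoromethyl group.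

Two bonds form in each reaction: C9-C1 joins one end of the ylide to the inner alkyne carbon, and C8-C4 joins the other end to the terminal carbon. No bond breaks. The changed group therefore sits directly on a reacting atom, one that gains a bond to C1. Each product has a five-membered ring of C1, C4, C8, N6 and C9. This ring holds two double bonds, one between C1 and C4 and one between N6 and C9. C8 is now a ring methylene, and C1 keeps the difluorinated side chain. The two products differ only at C9, which bears hydrogen in the hydrogen member and the aryl group in the 4-methoxyphenyl member.

The numbers compared are electronic energies at B3LYP-D3(BJ)/def2-SVP; at 1.0 kcal/mol or less a gap counts as too close to call; either member's barrier starts from the separated molecules; the geometries come from the gas phase for both media.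

For the hydrogen member the barrier in the gas phase is 6.1 kcal/mol, for the 4-methoxyphenyl member it is 4.6 kcal/mol: the 4-methoxyphenyl member has the lower barrier, by 1.5 kcal/mol.

The hydrogen member's barrier stands at 8.3 kcal/mol and the 4-methoxyphenyl member's at 6.4 kcal/mol in a conductor-like polarizable continuum model of acetonitrile, a gap of 1.9 kcal/mol with the 4-methoxyphenyl member as the lower.

With the change of medium the hydrogen member's barrier moves by +2.2 kcal/mol and the 4-methoxyphenyl member's by +1.8 kcal/mol; the gap, the 4-methoxyphenyl member's barrier less the hydrogen member's, goes from -1.5 kcal/mol to -1.9 kcal/mol: a move of 0.4 kcal/mol.

With 136 pairs of 153 reactions of this class counted, the median size of a barrier's move is 1.8 kcal/mol, that of a gap's move 0.5 kcal/mol; 0.9 kcal/mol or less is the move of eight gaps in ten; of the 99 pairs whose gap is called in the gas phase, the order in the conductor-like model of acetonitrile is the same in 89, the reverse in none and too close to call in 10; this pair is among those counted.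

For a further pair of this class, the gap in the conductor-like model of acetonitrile is estimated as the gap in the gas phase, plus or minus 0.9 kcal/mol in eight cases of ten; the barriers themselves move at least twice as far: 1.8 kcal/mol in the median against 0.5 kcal/mol; what is counted is what the change of medium does to a pair's gap, not the error of the continuum model.

With 0.4 kcal/mol, the move of this pair's gap lies within the allowance of 0.9 kcal/mol; and the order stands: the lower barrier is the 4-methoxyphenyl member's in the gas phase and in the conductor-like model of acetonitrile.

How often such an estimate holds was counted on some computed cases of the class; for further cases it may hold less often.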